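Start with what sits at the reacting atoms of `Cl[C:5]#[N+:3][O-:8].COc1ccc(C[C:9]#[CH:6])cc1>>COc1ccc(C[c:9]2[c:5](Cl)[n:3][o:8][cH:6]2)cc1`: on the left you have a chlorine on C5, a hydrogen on C6, and on C9 a methylene group that leads to a benzene ring with a methoxy group para to it. As drawn, from left to right, this step is a 1,3-dipolar cycloaddition of a nitrile oxide to an alkyne.

What are the two molecules on the left? The first, `[O-:8][N+:3]#[C:5]Cl`, has a chain of three atoms, C5, N3 and O8, with C5 triply bonded to N3, a formal positive charge on N3 and a formal negative charge on O8. The second, `[CH:6]#[C:9]Cc1ccc(OC)cc1`, is an alkyne whose triple bond joins C9 to C6, with C6 at the open end of the chain. And on the right? You find one molecule, `COc1ccc(Cc2conc2Cl)cc1`, an isoxazole: it has a ring of five atoms and carries no formal charge.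

Which bonds are new? Two form. C5-C9 forms between the carbon with the chlorine and the carbon with the methylene group, and O8-C6 forms between the oxygen and the carbon with the hydrogen. Which bonds are gone? None is drawn as broken: every pair of atoms bonded on the left is still bonded on the right. What has become of the two triple bonds? C5-N3 stands as a double bond on the right, and C9-C6 stands as a double bond too. The new carbon-carbon bond puts the chlorine and the methylene group on neighbouring ring atoms.

In this class two molecules become one; everything here is at B3LYP-D3(BJ)/def2-SVP in the gas phase, the geometries and harmonic frequencies too; a reaction energy here is the product side's energy less the reactant side's, taken between the separate, relaxed molecules of the two sides; each species counts as an ideal gas at 1 atm, 298.15 K. This step's reaction energy is -91.9 kcal/mol in electronic energy and -72.3 kcal/mol in free energy: a correction of +19.6 kcal/mol. +16.5 kcal/mol is the entropy term by itself: two freely moving molecules have become one, which trades translation and rotation for vibration; zero-point energy and thermal enthalpy make up the other +3.1 kcal/mol of the correction. Class aside, over 22,021 computed steps in which two molecules become one, none larger than 28 non-hydrogen atoms, the corrections centre on a median of +18.1 kcal/mol, with four in five between +16.1 kcal/mol and +19.7 kcal/mol; without a class to go by, the estimate is the electronic reaction energy plus 18.1 kcal/mol, give or take 2.0 kcal/mol. The margin is too narrow for some kinds of joining, though, whose correction is only about 15 kcal/mol. Among 231 counted steps of this class the median correction is +18.6 kcal/mol; +17.1 kcal/mol to +20.4 kcal/mol holds four in five; this step lies inside that range. For a further step of the class: add 18.6 kcal/mol to its electronic reaction energy to obtain the one in free energy; margin 1.8 kcal/mol, as far as that range reaches from the median; such a margin covers the correction alone and says nothing of how accurate either reaction energy is. Worked on this step, the rule by the count of molecules gives -73.8 kcal/mol; computed: -72.3 kcal/mol; 1.5 kcal/mol apart, inside the count's margin of 2.0 kcal/mol. With the class known, -91.9 kcal/mol plus 18.6 kcal/mol comes to -73.3 kcal/mol, which leaves 1.0 kcal/mol to the computed -72.3 kcal/mol, inside the class's margin of 1.8 kcal/mol; on this step the class's rule is the closer of the two.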